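Two partners stand on the left of this reaction, `[CH2:3]=[NH+:7][CH2-:2]` and `CCO[CH:5]=[C:1](C)C`, and `CCO[C@@H:5]1[CH2:3][NH:7][CH2:2][C:1]1(C)C` stands on the right. In the nitrogen partner, N7 carries one hydrogen and the formal positive charge, and it is bonded to two carbons. C3 is a methylene end, drawn with a double bond to N7. C2 is the other methylene end, drawn with a single bond to N7 and with the formal negative charge. Neither of these two carbons bears a substituent beyond its hydrogens. In the alkene, C5 and C1 are the two carbons of the double bond. C5 bears the ethoxy group through its oxygen, along with one hydrogen; C1 bears two methyl groups and no hydrogen.

As drawn, from left to right, this step is a 1,3-dipolar cycloaddition of an azomethine ylide to an alkene.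

Two bonds form as drawn, C3-C5 and C2-C1. C3-N7 drops to a single bond, and C5-C1 drops to a single bond. The structure on the right holds a ring of five atoms, running N7, C3, C5, C1, C2 and back to N7. N7 there keeps its hydrogen and carries no formal charge. C5 keeps the ethoxy group and is now bonded to C3; C1 keeps both methyl groups and is now bonded to C2. The calculated transition state is endo, with ethoxy as the reference group.

Throughout, energies are given in electronic energy at B3LYP-D3(BJ)/def2-SVP in the gas phase and a barrier is counted from the complex of the two partners, unless something else is named. Likewise, the bond orders are of Wiberg's kind, in the IAO basis. The distances to watch run between C3 and C5 and between C2 and C1. 1% into the stretch of the path in which the bonds change, the electronic energy at B3LYP-D3(BJ)/def2-SVP in the gas phase stands at 7.6 kcal/mol above the complex of the two partners; C3-C5 is 2.86 Å long (bond order 0.05), C2-C1 is 2.86 Å long (0.05).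

Where does the transition state lie on this path? The transition state comes at 37% of the stretch of the path in which the bonds change. How high is it? The calculation gives a barrier of 12.7 kcal/mol at B3LYP-D3(BJ)/def2-SVP in the gas phase, in electronic energy, above the complex of the two partners, with a barrier of 12.3 kcal/mol at ωB97M-V/def2-TZVP//B3LYP-D3(BJ)/def2-SVP in the gas phase, in electronic energy, above the complex of the two partners standing beside it. How far have the two forming bonds come at that saddle point? Early or late is judged here by the bond orders: on average the two forming bonds have come 27% of their way at the transition state (early under 40%, late over 60%), which makes it early; the place on the way, in per cent of the stretch, is a second measure. The path has a single stage.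

C3, C5, C2 and C1 are again the atoms to look at, now toward the close of the stretch. 99% into the stretch of the path in which the bonds change, the electronic energy at B3LYP-D3(BJ)/def2-SVP in the gas phase stands at 39.6 kcal/mol below the complex of the two partners; C3-C5 is 1.72 Å long (bond order 0.91), C2-C1 is 1.69 Å long (0.91). At 99% of that stretch the path is not yet at its end: the energy there lies 11.4 kcal/mol above the minimum at the product end of the path. For the whole step, the calculation gives a reaction energy of -51.0 kcal/mol at B3LYP-D3(BJ)/def2-SVP in the gas phase, in electronic energy, between the minima at the two ends of the path. On the same geometries the more reliable ωB97M-V/def2-TZVP gives this step a reaction energy of -61.9 kcal/mol.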